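Reading the drawing from the groups inward, `C[C:9](/[CH:5]=[C:4](/c1ccc(C#N)cc1)[CH:2]=[CH2:8])=[C:3]=O>>C[C:9]1=[CH:5][C:4](c2ccc(C#N)cc2)=[CH:2][CH2:8][C:3]1=O` carries a methyl group on C9, and C9 is also joined to C5, which bears one hydrogen. C4 carries a benzene ring with a cyano group at the position opposite its point of attachment. C2 bears one hydrogen, and C8 is a methylene end with two hydrogens. C3 bears no hydrogen: it holds a double bond to oxygen and a double bond to C9, and these make up the ketene unit. The step drawn here, read from left to right, is a six-electron ring closure of a dienylketene to a cyclohexa-2,4-dienone.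

The starting molecule is an open chain that runs from C3 through C9, C5, C4 and C2 to C8. Its double bonds are C3-C9, C5-C4 and C2-C8, and the single bonds C9-C5 and C4-C2 stand between them. The two ends of this chain are the ketene carbon C3 and the methylene carbon C8, and these are the atoms that meet. C3-C8 forms, as the one new bond of the step, and no bond breaks. C3-C9 drops to a single bond. C5-C4 drops to a single bond, and C2-C8 drops to a single bond as well. C9-C5 rises to a double bond, and C4-C2 rises to a double bond. No hydrogen changes its atom.

What is new in the product, `C[C:9]1=[CH:5][C:4](c2ccc(C#N)cc2)=[CH:2][CH2:8][C:3]1=O`, is a six-membered carbon ring closed by C3-C8. C3 is now a ring ketone carbon, bonded to oxygen, C9 and C8, and C8 is now a ring methylene. The methyl group stays on C9, and the cyano-bearing benzene ring stays on C4.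

The geometries come from B3LYP-D3(BJ)/def2-SVP; the barriers, electronic energies in the gas phase, count from the minimum at the reactant end of the path. +3.7 kcal/mol: by so much this step's barrier moves from B3LYP-D3(BJ)/def2-SVP, 6.4 kcal/mol, to ωB97M-V/def2-TZVP, 10.1 kcal/mol. The class's own record, 44 steps computed alike: a median move of +3.8 kcal/mol, eight of ten from +3.3 kcal/mol to +3.9 kcal/mol: this step lies inside that span. What to allow for on a next step of this class computed alike: 0.5 kcal/mol around the barrier at B3LYP-D3(BJ)/def2-SVP with the class's median added, as in eight of ten or more of these steps. This step's own sum, 10.2 kcal/mol, misses its barrier at ωB97M-V/def2-TZVP by 0.1 kcal/mol: within the allowance.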